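`Clc1ccc([C:4]#[N+:8][S-:6])cc1.Br[C:7]#[CH:9]>>Clc1ccc(-[c:4]2[n:8][s:6][c:7](Br)[cH:9]2)cc1`

On the left of the drawing, a para-chlorophenyl ring sits on C4, and C4 is joined by a triple bond to N8, which carries a formal positive charge and is bonded to S6, which carries a formal negative charge. This molecule is a nitrile sulfide, with C4 at one end of its three-atom chain and S6 at the other. Its partner is bromoacetylene: C7 bears the bromine, C9 bears the hydrogen, and a triple bond joins the two carbons. The two molecules combine through the ends of the chain and the two alkyne carbons: C4-C9 forms between the aryl-bearing carbon and the hydrogen-bearing carbon, and S6-C7 forms between the sulfur and the bromine-bearing carbon. No bond is drawn as breaking. The triple bonds C4-N8 and C9-C7 become bonds of a new five-membered ring, which runs through C4, N8, S6, C7 and C9, and the formal charges on N8 and S6 are gone from the drawing.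

A card (a summary in numbers, counted over reactions of one class) of this reaction's class rests on 39 reactions that we have computed ourselves; each is, as drawn, a 1,3-dipolar cycloaddition of a nitrile sulfide to an alkyne; all of them pair a nitrile sulfide with a terminal alkyne; of each the card counts the path that bonds the substituted carbon of the alkyne to the sulfur end of the dipole. Among the card's reactions the group on the nitrile sulfide's carbon and the group on the triple bond change; that is all in which they differ as drawn. At ωB97M-V/def2-TZVP//B3LYP-D3(BJ)/def2-SVP in the gas phase, all energies are electronic; a barrier counts from the separated molecules. With 11.0 kcal/mol as their median, eight of ten of the card's barriers fall between 9.1 kcal/mol and 11.8 kcal/mol. On its own members, one left out at a time, the card's estimate errs by 1.0 kcal/mol on the mean and stays within two kcal/mol for 90% of them. The estimate for this reaction is 11.0 kcal/mol: the median of the members beside it. Calculated, this reaction's barrier is 11.9 kcal/mol. Of the card's barriers eight in ten fill a range, and this one lies at its upper edge, within 0.1 kcal/mol of that end. The estimate stands 0.9 kcal/mol too low, which is about as large as the 1.0 kcal/mol that the card errs by on the mean. At the saddle point, eight of ten of the card's reactions show C4-C9 at 2.22 Å to 2.34 Å; estimate 2.25 Å, calculation 2.33 Å; eight of ten of the card's reactions show S6-C7 at 2.74 Å to 3.02 Å; estimate 2.88 Å, calculation 2.77 Å.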